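In the reaction `Fc1c(F)c(F)c([N:6]=[N+:8]=[N-:1])c(F)c1F.C[C:4](C)=[CH:3]CC#N>>C[C:4]1(C)[N:6](c2c(F)c(F)c(F)c(F)c2F)[N:8]=[N:1][C@@H:3]1CC#N`, N6 carries a pentafluorophenyl ring, N1 is the free end of the chain of three nitrogens, and N8 stands between them. In the other molecule, C4 carries two methyl groups, while C3 carries one hydrogen and a cyanomethyl group, whose cyano group is separated from C3 by one methylene carbon. Partner A is `[N-:1]=[N+:8]=[N:6]c1c(F)c(F)c(F)c(F)c1F`, which bears N1, N6 and N8, and partner B is `C[C:4](C)=[CH:3]CC#N`, which bears C3 and C4. The step drawn here, read from left to right, is a 1,3-dipolar cycloaddition of an azide to an alkene. Two bonds form, N6-C4 and N1-C3, and the product is drawn with a five-membered ring in which C4 is a quaternary centre. In the same step C4-C3 drops to a single bond, and N6-N8 drops to a single bond.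

The forecaster reasoned that the pentafluorophenyl ring would make partner A electron-poor. The forecaster judged that partner B would be the comparatively electron-rich side. That pairing should keep the barrier down, but the two methyl groups on C4 should push it back up. The forecaster reasoned that N1 would carry the largest coefficient in the empty orbital of partner A. It expected the filled orbital of partner B to be largest on C3, and it reasoned that the methyl groups would push density toward that end. The forecaster concluded that N1-C3 should be the more developed bond at the transition state. N6-C4 was expected to have the weaker orbital match and to stay the longer of the two.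

Now to the saddle point. The optimised structure has 2.23 Å for N6-C4 and 2.07 Å for N1-C3 at the transition state. The forecast of 2.36 Å for N6-C4 was 0.13 Å too long, which counts as a hit. The forecast of 2.15 Å for N1-C3 was 0.08 Å too long, which counts as a hit. The ring then closes, with N6-C4 measuring 1.50 Å at the product end of the path and N1-C3 measuring 1.48 Å.

How far has each bond changed at the saddle point? The bond orders are of Wiberg's kind, in the IAO basis and the charges are IAO charges, at B3LYP-D3(BJ)/def2-SVP. The new bonds show an N6-C4 bond order of 0.27 at the transition state and an N1-C3 bond order of 0.41. Inside the partners, the calculation gives a C4-C3 bond order of 1.46, an N6-N8 bond order of 1.35 and an N1-N8 bond order of 2.08. Expressed as progress, N6-C4 has covered 30% of the way to its product bond order, and N1-C3 has covered 41% of the way to its product bond order. On average the two forming bonds stand at 36% of their change in bond order, alongside a synchronicity of 0.84 at the transition state. The transition state is early, and the path runs in one stage. As for the two new bonds, the blind forecast that N1-C3 would be further along than N6-C4 at the transition state has the numbers leaning in its favour: they put N1-C3 ahead, though not by enough on every measure for a firm call. Between the partners, partner B has given up 0.14 e of charge at the transition state, and partner A has taken up 0.14 e of charge at the transition state.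

What remains is the height of the climb and the end of the step. Unless something else is named, an energy here is an electronic energy at PBE0-D3(BJ)/def2-TZVP on geometries from B3LYP-D3(BJ)/def2-SVP in the gas phase and a barrier is counted from the complex of the two partners. In the calculation, one set of structures, the saddle point and the minima on both sides as optimised at B3LYP-D3(BJ)/def2-SVP, gives a barrier in electronic energy above the complex of the two partners in the gas phase of 19.8 kcal/mol at B3LYP-D3(BJ)/def2-SVP, 22.4 kcal/mol at B3LYP-D3(BJ)/def2-TZVP, 24.0 kcal/mol at M06-2X/6-311+G(d,p), 24.0 kcal/mol at ωB97X-D/def2-SVP and 21.5 kcal/mol at PBE0-D3(BJ)/def2-TZVP. The blind forecast of 19.0 kcal/mol for the barrier in electronic energy above the complex of the two partners at PBE0-D3(BJ)/def2-TZVP//B3LYP-D3(BJ)/def2-SVP in the gas phase was 2.5 kcal/mol too low. The path ends with a -19.6 kcal/mol reaction energy in electronic energy between the minima at the two ends of the path at PBE0-D3(BJ)/def2-TZVP//B3LYP-D3(BJ)/def2-SVP in the gas phase.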